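Here is the step for today, so look at it closely: `O=[N+]([O-])c1ccc([N:3]=[N+:1]=[N-:4])cc1.C[C:9]#[C:7]C(F)F>>C[c:9]1[n:3](-c2ccc([N+](=O)[O-])cc2)[n:1][n:4][c:7]1C(F)F`. The forecaster thought at once of the three-nitrogen chain adding across the triple bond, and that should close a ring of five atoms. The step drawn here, read from left to right, is a 1,3-dipolar cycloaddition of an azide to an alkyne. Partner A is `[N-:4]=[N+:1]=[N:3]c1ccc([N+](=O)[O-])cc1`, which bears N1, N3 and N4, and partner B is `C[C:9]#[C:7]C(F)F`, which bears C7 and C9.

Read the labels with me. N3 carries the benzene ring with its para nitro group, N4 is the terminal nitrogen of the chain, and N1 sits between them. C9 carries the methyl group, and C7 carries the difluoromethyl group. Two new bonds must form, N3-C9 and N4-C7, and you can read both straight off the product ring.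

What should you make of those substituents? The forecaster reasoned, mistakenly, that the nitro group would make N4 the more nucleophilic end of the chain and N3 the more electrophilic one, whereas in an azide the substituted nitrogen is the nucleophilic end and the terminal nitrogen the electrophilic one. It reasoned that the difluoromethyl group would make C7 the more electrophilic alkyne carbon and C9 the richer one, but that is probably backwards too, since such a group usually makes the far carbon the more electrophilic. In the forecaster's mistaken picture, the pairing drawn should then join nucleophilic N4 to electrophilic C7 and electrophilic N3 to the richer C9. The forecaster expected N4-C7 to be the shorter of the two forming bonds at the transition state, and it expected N3-C9 to be the longer.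

How high should the climb be? The forecaster judged that the nitro and difluoromethyl groups would help only slightly, since both partners should be somewhat electron-poor and the orbital match would suffer. And where on the path should the transition state lie? The forecaster reasoned that a strongly exothermic step should place it early.

Keep those expectations in mind as we turn to the calculation. Before any energy, you need the ground rules: energies are given in electronic energy at ωB97M-V/def2-TZVP//B3LYP-D3(BJ)/def2-SVP in the gas phase and a barrier is counted from the complex of the two partners, unless something else is named. What kind of path do you get? The path has a single stage. How high is the top of it? The calculation gives a 25.4 kcal/mol barrier at ωB97M-V/def2-TZVP//B3LYP-D3(BJ)/def2-SVP in the gas phase, in electronic energy, above the complex of the two partners. The blind forecast of 25.5 kcal/mol for the barrier in electronic energy above the complex of the two partners at ωB97M-V/def2-TZVP//B3LYP-D3(BJ)/def2-SVP in the gas phase proved 0.1 kcal/mol too high, which counts as a hit. And the far end of the path? Next comes a -66.5 kcal/mol reaction energy at ωB97M-V/def2-TZVP//B3LYP-D3(BJ)/def2-SVP in the gas phase, in electronic energy, between the minima at the two ends of the path. Which pair of frontier orbitals stands closer? The gap from the HOMO of partner B to the LUMO of partner A at B3LYP-D3(BJ)/def2-SVP, 5.1 eV, is smaller than the gap from the HOMO of partner A to the LUMO of partner B at B3LYP-D3(BJ)/def2-SVP, 7.4 eV.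

Now stand at the saddle point and measure the two forming bonds. Take the difluoromethyl end of the alkyne: the optimised structure has an N4-C7 distance of 2.07 Å at the transition state. The forecast of 2.18 Å for N4-C7 proved 0.11 Å too long, which counts as a hit. At the methyl end you find an N3-C9 distance of 2.33 Å. The forecast of 2.28 Å for N3-C9 proved 0.05 Å too short, which counts as a hit. For scale, the finished ring has an N3-C9 distance of 1.37 Å at the product end of the path and an N4-C7 distance of 1.36 Å.

One more convention before any bond order: charges are IAO charges and bond orders are Wiberg bond orders in the IAO basis, at B3LYP-D3(BJ)/def2-SVP. How much charge has crossed between the partners at the saddle point? Partner A has taken up 0.07 e of charge at the transition state, and partner B has given up 0.07 e of charge at the transition state. And the bonds themselves? The saddle point shows an N4-C7 bond order of 0.33 at the transition state and an N3-C9 bond order of 0.22. Inside the two partners, the old bonds stand at an N3-N1 bond order of 1.41, an N1-N4 bond order of 2.11 and a C9-C7 bond order of 2.45. How far along their way are the new bonds, then? N4-C7 has made 25% of its change in bond order, and N3-C9 has made 18% of its change in bond order. On average the two forming bonds stand at 21% of their change in bond order. That brings you to the look of the transition state: the blind forecast that the transition state would be early holds: the transition state is early.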